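Student: How high is the barrier of this alkyne and borane step, and how much does the number depend on the level of theory?

Tutor: Let us read the structures before we touch any number. The step as drawn is `CO[C:6]#[CH:8].C1CC1O[BH:4]OC1CC1>>CO/[CH:6]=[CH:8]/[B:4](OC1CC1)OC1CC1`. On the left, C6 bears the methoxy group through its oxygen, and C8 is the terminal carbon of the triple bond, with one hydrogen of its own. B4 bears two cyclopropyloxy groups, each through an oxygen, and also H4. On the right, C8 bears B4, C6 bears the former H4 beside the methoxy group, and a double bond joins C6 and C8. Two bonds form, C8-B4 and C6-H4, and one breaks, B4-H4.

The step drawn here, read from left to right, is a hydroboration of an alkyne by a free monomeric borane, boron and hydrogen adding to one side over four centres.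

The saddle point and the minima on both sides were optimised at B3LYP-D3(BJ)/def2-SVP, and each other level is a single point on those geometries. That leaves three questions. How high is the barrier at the level of the geometry? What do the other levels give for this same saddle point? How large is the shift from one to the next?

The level here is B3LYP-D3(BJ)/def2-SVP in the gas phase and the kind of energy electronic energy, save where another is named; a barrier is measured from the separated molecules. For the geometry's own level, the calculation finds a barrier of 21.6 kcal/mol above the separated molecules, in electronic energy at B3LYP-D3(BJ)/def2-SVP in the gas phase. The first single point brings a barrier of 29.9 kcal/mol above the separated molecules, in electronic energy at B3LYP/6-31G(d)//B3LYP-D3(BJ)/def2-SVP in the gas phase. The second single point brings a barrier of 21.8 kcal/mol above the separated molecules, in electronic energy at M06-2X/6-31G(d)//B3LYP-D3(BJ)/def2-SVP in the gas phase.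

Now look at the far end of the step, the product against the two reactants. Here the geometry's own level assigns the step a reaction energy of -66.1 kcal/mol between the separate, relaxed molecules of the two sides, in electronic energy at B3LYP-D3(BJ)/def2-SVP in the gas phase. From the first single point comes a reaction energy of -61.2 kcal/mol between the separate, relaxed molecules of the two sides, in electronic energy at B3LYP/6-31G(d)//B3LYP-D3(BJ)/def2-SVP in the gas phase. From the second comes a reaction energy of -65.2 kcal/mol between the separate, relaxed molecules of the two sides, in electronic energy at M06-2X/6-31G(d)//B3LYP-D3(BJ)/def2-SVP in the gas phase.

Finally, take the barriers again, in the same order, and set each against the geometry's own level. From B3LYP-D3(BJ)/def2-SVP to B3LYP/6-31G(d)//B3LYP-D3(BJ)/def2-SVP the barrier, counted from the separated molecules, rises by 8.3 kcal/mol; both barriers are in electronic energy in the gas phase. For the second single point, from B3LYP-D3(BJ)/def2-SVP to M06-2X/6-31G(d)//B3LYP-D3(BJ)/def2-SVP the barrier, counted from the separated molecules, moves by 0.2 kcal/mol, which counts as about the same; both barriers are in electronic energy in the gas phase.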